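What can be read off the drawing before anything is computed? In `CC[C:3]#[N+:1][N-:7]C` a chain of three atoms, C3, N1 and N7, carries an ethyl group on C3 and a methyl group on N7, with a formal positive charge on N1 and a formal negative charge on N7. In `[CH2:8]=[C:5](C)C1CC1` the double bond joins C5, which bears a methyl group and a cyclopropyl group, to C8, a methylene end.

What has to be known next is who can meet whom. Each end of the chain must find one end of the double bond, and that allows two pairings. One is the path named substituted carbon at nitrogen: `CC[C:3]#[N+:1][N-:7]C.C[C:5](C1CC1)=[CH2:8]>>CC[C:3]1=[N:1][N:7](C)[C@@:5](C)(C2CC2)[CH2:8]1`. Here C3-C8 and N7-C5 form. The other is the path named substituted carbon at carbon: `CC[C:3]#[N+:1][N-:7]C.C[C:5](C1CC1)=[CH2:8]>>CC[C:3]1=[N:1][N:7](C)[CH2:8][C@@:5]1(C)C1CC1`. Here C3-C5 and N7-C8 form. On both paths C5-C8 drops to a single bond and C3-N1 drops from a triple to a double bond, and both products hold a five-membered ring. The drawing gives the pairings and no energies.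

What may be expected from the structures alone? The forecaster reasoned that the empty orbital of the chain would be concentrated on C3. The forecaster reasoned that the filled orbital of the double bond would have its largest lobe on C8. It reasoned that the best match would pair C3 with C8 and leave N7 to bond with C5. The forecaster argued that the other pairing would be mismatched in its orbitals. It thought that C3 reaching C5 would also press the ethyl group against the methyl and cyclopropyl groups. The forecaster expected that the substituted carbon at nitrogen path would have the lower barrier. It also guessed a figure for the gap between the two.

The level is ωB97M-V/def2-TZVP//B3LYP-D3(BJ)/def2-SVP in the gas phase, the energies are given in electronic energy and a barrier is counted from the separated molecules, unless something else is named. Now the order of the two barriers: the blind forecast that the substituted carbon at nitrogen path would have the lower barrier holds: the barrier in electronic energy above the separated molecules at ωB97M-V/def2-TZVP//B3LYP-D3(BJ)/def2-SVP in the gas phase on the substituted carbon at carbon path, 8.4 kcal/mol, is higher than that on the substituted carbon at nitrogen path, 6.1 kcal/mol. The blind forecast of 3.5 kcal/mol for the gap by which the substituted carbon at nitrogen path would lie below the other, both barriers taken in electronic energy above the separated molecules at ωB97M-V/def2-TZVP//B3LYP-D3(BJ)/def2-SVP in the gas phase, came out 1.2 kcal/mol too large, which counts as a hit.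

Stated for the two paths themselves, the substituted carbon at nitrogen path is favoured over the substituted carbon at carbon path, of the paths computed. What is the size of that gap? The barrier in electronic energy above the separated molecules at ωB97M-V/def2-TZVP//B3LYP-D3(BJ)/def2-SVP in the gas phase of the substituted carbon at nitrogen path lies 2.3 kcal/mol below that of the substituted carbon at carbon path.

Could the two products account for anything here? That needs their energies. The reaction energy in electronic energy between the separate, relaxed molecules of the two sides at ωB97M-V/def2-TZVP//B3LYP-D3(BJ)/def2-SVP in the gas phase on the substituted carbon at carbon path, -69.4 kcal/mol, and that on the substituted carbon at nitrogen path, -69.6 kcal/mol, are about the same.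

That leaves the saddle points, and a sceptic wants a measure before trusting any talk of progress: the bond orders are of Wiberg's kind, in the IAO basis, at B3LYP-D3(BJ)/def2-SVP. At both saddle points the reacting atoms form a ring of five atoms. Where on the path do they stand? The transition state is early in both paths. Bond by bond, the path with nitrogen at the substituted carbon comes next: C3-C8 has covered 24% of the way to its product bond order at the transition state of the substituted carbon at nitrogen path, and N7-C5 has covered 18% of the way to its product bond order. Then the rival pair: C3-C5 has covered 25% of the way to its product bond order at the transition state of the substituted carbon at carbon path, and N7-C8 has covered 24% of the way to its product bond order. C3-C5 and N7-C8 are about equally far along at the transition state of the substituted carbon at carbon path.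

Do the averages set the paths apart? The mean share of their change in bond order that the two forming bonds have made at the transition state of the substituted carbon at carbon path, 24%, and that at the transition state of the substituted carbon at nitrogen path, 21%, are about the same. And how evenly does each pair of bonds advance? The synchronicity at the transition state of the substituted carbon at carbon path, 0.98, is larger than that at the transition state of the substituted carbon at nitrogen path, 0.86.

One check remains, on the barriers at the level of the geometries. The barrier in electronic energy above the separated molecules at B3LYP-D3(BJ)/def2-SVP in the gas phase on the substituted carbon at carbon path, 4.7 kcal/mol, is higher than that on the substituted carbon at nitrogen path, 2.1 kcal/mol.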